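Read from the drawing `C#C[C@H:6](O)[C:8]#[N:9]>>C#C[C@H:6](O)[N+:9]#[C-:8]`, the reacting carbon C6 bears a hydrogen, a hydroxyl group, an ethynyl group and a cyano group, four different groups on one stereocentre. Sorted by what happens to the bonds, this step stands with steps that start from one molecule, from two public data sets, recomputed alike, in which likewise a carbon-nitrogen bond forms and a carbon-carbon bond breaks. Of a structure only the changing bonds, and which of them have an atom in common, decide on membership; 10 non-hydrogen atoms is the largest member's size. The reactant is a small open-chain nitrile, uncharged as drawn, with no ring anywhere in it. Its cyano group is attached to C6 through C8, a carbon that bears no hydrogen, and N9 stands at the end of the chain, triply bonded to C8. The hydroxyl group is attached to C6 through oxygen, and the ethynyl group through one end of its carbon-carbon triple bond. The two bonds that change share C6 as their common atom, and C8 and N9 are the other two atoms involved. The C6-C8 bond breaks and the C6-N9 bond forms in the same step, with one molecule going in and one coming out. The product is the isomeric isocyanide: the new C6-N9 bond links C6 to a nitrogen with a formal positive charge, and C8 is now the terminal atom of the chain, with a formal negative charge. Counted from the minimum at the reactant end of the path: electronic energies, gas phase, geometries from B3LYP-D3(BJ)/def2-SVP throughout. This step's barrier is 54.3 kcal/mol at B3LYP-D3(BJ)/def2-SVP and 52.0 kcal/mol at ωB97M-V/def2-TZVP: it moves by -2.3 kcal/mol. In its class, 297 steps computed alike, the same change comes to -1.9 kcal/mol in the median and to between -5.2 kcal/mol and +5.7 kcal/mol in eight of ten: this step lies inside that span. The class moves by -1.9 kcal/mol in the median, by less than its allowance; on a single step the median may help or not; what carries over to a next step computed alike is the barrier at B3LYP-D3(BJ)/def2-SVP plus the class's median, with an allowance of 7.6 kcal/mol, as an estimate of the barrier at ωB97M-V/def2-TZVP: in the class itself that held for eight of ten or more of the steps. This step's own barriers, 54.3 kcal/mol at B3LYP-D3(BJ)/def2-SVP and 52.0 kcal/mol at ωB97M-V/def2-TZVP, differ by 2.3 kcal/mol; once the median is added the distance is 0.4 kcal/mol (the sum: 52.4 kcal/mol): within the allowance. This step is itself among the 297 steps counted.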